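I start with what is drawn. The reaction is `Fc1c(F)c(F)c([N:2]=[N+:4]=[N-:3])c(F)c1F.C[C:9]#[C:8]c1ccoc1>>C[c:9]1[n:2](-c2c(F)c(F)c(F)c(F)c2F)[n:4][n:3][c:8]1-c1ccoc1`. The alkyne `C[C:9]#[C:8]c1ccoc1` carries a methyl group on C9 and a furan ring on C8. The azide `[N-:3]=[N+:4]=[N:2]c1c(F)c(F)c(F)c(F)c1F` carries a pentafluorophenyl group on N2. N3 is the terminal nitrogen, and N4 stands between N3 and N2. Two fluorines sit on the ring carbons next to the one bonded to N2.

The second member uses the azide `[N-:3]=[N+:4]=[N:2]c1ccc([N+](=O)[O-])cc1` with the same alkyne. Its nitro group sits on the ring carbon opposite the one bonded to N2. That is the one change. It sits on N2, an atom that gains a bond, and the fluorines and the nitro group stand further off on the aryl ring.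

Two bonds form: N2-C9 and N3-C8. The product `C[c:9]1[c:8](-c2ccoc2)[n:3][n:4][n:2]1-c1c(F)c(F)c(F)c(F)c1F` has a new ring of five atoms, with the aryl group on N2, the methyl group on C9 and the furan ring on C8.

A forecaster looked at these structures blind. The forecaster reasoned that each aryl group would pull electron density away from the azide. It thought that the nitro group would stiffen the linear azide through conjugation, and that it would pay back part of its gain when the azide had to bend. The forecaster argued that the ortho fluorines would weaken conjugation in the starting azide and would make bending at N2 cheaper. The forecaster expected the pentafluorophenyl azide to reach its transition state more easily. The forecaster expected the two barriers to lie close, since both aryl groups would pull strongly and the alkyne end would be identical.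

Now the energies. Energies are given in electronic energy at ωB97M-V/def2-TZVP//B3LYP-D3(BJ)/def2-SVP in the gas phase and a barrier is counted from the separated molecules, unless something else is named. The blind forecast that the pentafluorophenyl member would have the lower barrier holds: the barrier in electronic energy above the separated molecules at ωB97M-V/def2-TZVP//B3LYP-D3(BJ)/def2-SVP in the gas phase for the 4-nitrophenyl member, 21.3 kcal/mol, is higher than that for the pentafluorophenyl member, 19.2 kcal/mol. Now the size: the blind forecast of 1.5 kcal/mol for the gap by which the pentafluorophenyl member would lie below the other, both barriers taken in electronic energy above the separated molecules at ωB97M-V/def2-TZVP//B3LYP-D3(BJ)/def2-SVP in the gas phase, came out 0.6 kcal/mol too small, which counts as a hit.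

I commit to the effect of the swap on the aryl group: the barrier in electronic energy above the separated molecules at ωB97M-V/def2-TZVP//B3LYP-D3(BJ)/def2-SVP in the gas phase of the pentafluorophenyl member lies 2.1 kcal/mol below that of the 4-nitrophenyl member.

Next I look at each transition state. By bond order is meant the Wiberg bond order in the IAO basis, by charge the IAO charge, at B3LYP-D3(BJ)/def2-SVP. The group sits on N2, and the bond to ask about is N2-C9. Then comes N3-C8, at the far end of the azide. How far has each bond come, and what charge sits on the four atoms that bond? The two members are about the same in the share of its change in bond order that N2-C9 has made, the share of its change in bond order that N3-C8 has made, the charge on N2, the charge on N3, the charge on C9 and the charge on C8, all at the transition state. And the place of the saddle point on the path? The transition state is early in both members.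

Where does the step end? The reaction energy in electronic energy between the separate, relaxed molecules of the two sides at ωB97M-V/def2-TZVP//B3LYP-D3(BJ)/def2-SVP in the gas phase for the pentafluorophenyl member, -70.7 kcal/mol, is lower than that for the 4-nitrophenyl member, -69.1 kcal/mol.

The last check is on the barriers at the method of the geometries: the barrier in electronic energy above the separated molecules at B3LYP-D3(BJ)/def2-SVP in the gas phase for the 4-nitrophenyl member, 15.1 kcal/mol, is higher than that for the pentafluorophenyl member, 13.4 kcal/mol.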